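`COC[C:5](COC)=[S+:2][O-:8].C[C:1]#[C:7]Br`

Let us look first at what sits on the reacting atoms. On the left we have a carbon, C5, carrying two methoxymethyl groups and joined by a double bond to S2. Each of those groups reaches C5 through its methylene end, and the ether oxygen sits on that methylene carbon. S2 has a formal positive charge and holds O8, which has a formal negative charge. C5, S2 and O8 thus make a chain of three atoms, with the charges on sulfur and oxygen. The other molecule is a small alkyne: C1 bears a methyl group, C7 bears a bromine atom, and a triple bond joins the two. Neither alkyne carbon carries a hydrogen. The step as drawn is this: `COC[C:5](COC)=[S+:2][O-:8].C[C:1]#[C:7]Br>>COC[C:5]1(COC)[S:2][O:8][C:1](C)=[C:7]1Br`.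

As drawn, from left to right, this step is a 1,3-dipolar cycloaddition of a sulfine (a thiocarbonyl oxide) to an alkyne.

Reading across the arrow, we count two new bonds: C5-C7 forms and O8-C1 forms. The product holds a five-membered ring. Going round it from C5, we meet S2, O8, C1 and C7. C5-S2 drops to a single bond. C7-C1 is a triple bond on the left and a double bond on the right, with the bromine still on C7 and the methyl group still on C1. C5 keeps both methoxymethyl groups, and the formal charges on S2 and O8 are gone in the product. The bromine-bearing carbon ends up joined to C5, the methyl-bearing carbon to O8.

We need two conventions for the rest of the board. The level is B3LYP-D3(BJ)/def2-SVP in the gas phase and the energies are given in electronic energy, unless something else is named; a barrier is counted from the complex of the two partners. The charges are IAO charges and the bond orders are of Wiberg's kind, in the IAO basis.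

Now we follow the path from the reactant end, with our eyes on the pair C5 and C7 and the pair O8 and C1.

23% into the stretch of the path in which the bonds change, the electronic energy at B3LYP-D3(BJ)/def2-SVP in the gas phase stands at 15.8 kcal/mol above the complex of the two partners; C5-C7 is 2.46 Å long (bond order 0.16), O8-C1 is 2.34 Å long (0.15).

Where along the path does the transition state lie? The transition state lies at 36% of the stretch of the path in which the bonds change. Judged by how far the bond changes have come, the transition state is early.

How high does it stand? The climb comes out as a 17.3 kcal/mol barrier in electronic energy above the complex of the two partners at B3LYP-D3(BJ)/def2-SVP in the gas phase. Beside it stands a 24.4 kcal/mol barrier in electronic energy above the complex of the two partners at ωB97M-V/def2-TZVP//B3LYP-D3(BJ)/def2-SVP in the gas phase. The path runs in one stage.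

Back to C5 and C7, and to O8 and C1.

75% into the stretch of the path in which the bonds change, the electronic energy at B3LYP-D3(BJ)/def2-SVP in the gas phase stands at 11.8 kcal/mol below the complex of the two partners; C5-C7 is 1.81 Å long (bond order 0.83), O8-C1 is 1.72 Å long (0.78). At 75% of that stretch the path is not yet at its end: the energy there lies 46.2 kcal/mol above the minimum at the product end of the path. The calculation gives a -58.0 kcal/mol reaction energy in electronic energy between the minima at the two ends of the path at B3LYP-D3(BJ)/def2-SVP in the gas phase. Oxidised sulfur needs a larger basis than def2-SVP. On the same geometries the more reliable ωB97M-V/def2-TZVP gives this step a reaction energy of -50.7 kcal/mol.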